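The forecaster could see the two structures, the bonds that change, the level and the medium; it could see no number of the calculation. The step as drawn is `Fc1cc(F)cc(/[CH:8]=[CH:5]/[CH2:7][S:9][C:4]#[N:3])c1>>Fc1cc(F)cc([C@@H:8]([N:3]=[C:4]=[S:9])[CH:5]=[CH2:7])c1`. As drawn, from left to right, this step is a [3,3]-sigmatropic rearrangement of an allylic cyanate or thiocyanate to an isocyanate or isothiocyanate. In the reactant S9 carries the cyano group and is joined to the methylene carbon C7. C7 is joined to C5, and C5 is double-bonded to C8, which bears the difluorophenyl ring. In the product N3 is bonded to C8, C5 and C7 share the double bond, and C4 links N3 and S9 by two double bonds. So N3-C8 forms and S9-C7 breaks, C5-C8 drops to a single bond, C7-C5 rises to a double bond and C4-S9 rises to a double bond, while the triple bond N3-C4 becomes a double bond. The reacting atoms C8, C5, C7, S9, C4 and N3 form a ring of six atoms at the transition state.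

The forecaster reasoned that no charges would separate fully. It reasoned that a weak sulfur-carbon bond and a nitrogen lone pair poised to bond should bring the barrier below that of an all-carbon analogue. The forecaster thought that the lost conjugation between alkene and arene should raise the barrier slightly. The forecaster concluded that these opposing influences would fix the height of the barrier. The forecaster expected the arene to stabilise partial positive character at C8 as the sulfur left, and it reasoned that this would stretch the forming N3-C8 distance. S9-C7 was expected to stretch strongly at the transition state, since a sulfur-carbon bond should be long from the outset. Bond breaking and bond making should be roughly synchronous, which would place the transition state at the centre of the path.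

The calculation locates a saddle point with a single imaginary frequency of 228i cm-1. Of the stretching of the two forming and breaking bonds in the imaginary mode, N3-C8 makes up 70%. For the energies, here the level is ωB97M-V/def2-TZVP//B3LYP-D3(BJ)/def2-SVP in the gas phase, energies are told in free energy (harmonic, 1 M) and a barrier is measured from the minimum at the reactant end of the path, save where something else is named. The climb to the saddle point comes out as a 27.8 kcal/mol barrier above the minimum at the reactant end of the path, in free energy (harmonic, 1 M) at ωB97M-V/def2-TZVP//B3LYP-D3(BJ)/def2-SVP in the gas phase. The blind forecast of 28.0 kcal/mol for the barrier in free energy (harmonic, 1 M) above the minimum at the reactant end of the path at ωB97M-V/def2-TZVP//B3LYP-D3(BJ)/def2-SVP in the gas phase turned out 0.2 kcal/mol too high, which counts as a hit. The step as a whole comes to a 0.0 kcal/mol reaction energy between the minima at the two ends of the path, in free energy (harmonic, 1 M) at ωB97M-V/def2-TZVP//B3LYP-D3(BJ)/def2-SVP in the gas phase.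

The new bond shows an N3-C8 distance of 2.11 Å at the transition state, set against an N3-C8 distance of 1.44 Å at the product end of the path. The blind forecast of 2.28 Å for N3-C8 at the transition state turned out 0.17 Å too long. The breaking bond stands at an S9-C7 distance of 1.88 Å at the reactant end of the path and then at an S9-C7 distance of 2.79 Å at the transition state. The forecast of 2.48 Å for S9-C7 turned out 0.31 Å too short.

For the electronic description, the charges are IAO charges and the bond orders are of Wiberg's kind, in the IAO basis, at B3LYP-D3(BJ)/def2-SVP. The two bonds of the drawn change carry a bond order of 0.32 for N3-C8 at the transition state and a bond order of 0.22 for S9-C7. Elsewhere in the ring the saddle point has a bond order of 1.57 for C4-S9 and a bond order of 1.65 for C7-C5. The cyano bond and the old double bond stand at a bond order of 2.35 for N3-C4 and a bond order of 1.30 for C5-C8. The sulfur end carries 0.22 e on S9 at the reactant end of the path, and then -0.03 e on S9 at the transition state. The nitrogen end carries -0.23 e on N3 at the reactant end of the path, and then -0.32 e on N3 at the transition state. Along the path the bonds change in one stage, and along the path S9-C7 changes before N3-C8. Bond by bond, N3-C8 has made 33% of its change in bond order at the transition state, and S9-C7 has made 77% of its change in bond order. The step is thus less synchronous than the forecaster expected, with bond breaking ahead of bond making. The two forming and breaking bonds have made 55% of their change in bond order on average. The blind forecast that the transition state would be central holds: the saddle point is central.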